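I start with the atoms. Here is the first reaction: `C/[C:5](N[CH:6](C)O)=[N:9]\[CH3:7]>>C[C:5]1([N:9]=[CH2:7])N[C:6]1(C)O.[H][H]`. I take its named atoms one at a time. C5 is the amidine carbon. It bears a methyl group, a single bond to an unlabelled nitrogen and a double bond to N9. N9 is the imine nitrogen, and its other partner is C7. C7 is a methyl carbon, and H7 is one of its three hydrogens. C6 is the next carbon along from the unlabelled nitrogen. It bears a methyl group, a hydroxyl group and H6, the one hydrogen on that carbon. So the chain reads C7, N9, C5, the unlabelled nitrogen, C6.

Now the second reaction: `[H]/N=[C:14](\[NH2:2])[CH:11](C)[CH:1]=C>>C[CH:11]=[C:14]=N.C=[CH:1][NH2:2]`. C14 is an amidine carbon too. It bears a double bond to an unlabelled imine nitrogen, a single bond to N2, and a single bond to C11. N2 is an amino nitrogen with two hydrogens. C11 is a saturated carbon with a methyl group and one hydrogen. Its remaining partner is C1. C1 is the inner carbon of a vinyl group, with one hydrogen and a double bond to an unlabelled methylene end. So this chain reads N2, C14, C11, C1.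

Now the changes, starting with the first reaction. C6-H6 breaks. C7-H7 breaks. H6-H7 forms, and the two hydrogens leave as a hydrogen molecule. C6-C5 forms. A ring of three atoms closes: C5, C6 and the unlabelled nitrogen. C5-N9 drops to a single bond. C7-N9 rises to a double bond. The double bond has moved one atom along the chain, and C7 is now a methylene end. C5 ends with four single bonds: to its methyl group, to the ring nitrogen, to C6 and to N9. C6 keeps its methyl group and its hydroxyl group, and it has traded H6 for C5. On the right stand an aziridine and a hydrogen molecule. The aziridine carries a hydroxyl group on C6 and an imine on C5. The ring and the hydrogen molecule are what the left side lacks. At the transition state the reacting atoms form a ring of six atoms. I walk it once: C7, H7, H6, C6, C5, N9, and back to C7.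

The second reaction next. C11-C1 breaks. C14-N2 breaks. N2-C1 forms. The amino nitrogen has left C14 and now sits on C1. C11-C14 rises to a double bond. C14 keeps its double bond to the unlabelled nitrogen, and it now stands between two double bonds. C11 keeps its methyl group and its hydrogen. C1 keeps its hydrogen and its methylene end, and it has traded C11 for N2. On the right stand a ketenimine, which is the chain through C11 and C14, and a vinylamine, which is the amino group on C1. What the left side lacks is that pair of double bonds at C14 and an amino group on a vinyl carbon. At the transition state the reacting atoms form a ring of four atoms: N2, C14, C11 and C1. Every hydrogen of the second reactant stays on the atom that bears it on the left.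

Now I lay the two drawings side by side. Both reactants are amidines. Both have five carbons and two nitrogens, and the first reactant has an oxygen besides. Each has one molecule on the left and two on the right. In the first reaction all the heavy atoms stay in one molecule, and two hydrogens leave. In the second reaction the heavy atoms divide, four to one molecule and three to the other. The first reaction closes a ring, and the second ends with open chains. The amidine carbon ends with four single bonds in the first reaction and with two double bonds in the second. I count bonds to hydrogen on the first reactant: three on each of the three methyl groups, one on the unlabelled nitrogen, one on the oxygen and H6 on C6. That makes twelve. On the right the aziridine has ten, and the hydrogen molecule has its own. The second reactant has three on its methyl group, one each on C11 and C1, two on the methylene end, two on N2 and one on the imine nitrogen. That makes ten, and the right side has five in each molecule.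

With both drawings read, in the first reaction a hydrogen is among the atoms whose bonds form or break, in the second reaction none is; both start from one molecule and end as more than one; the two are paired because their electronic barriers lie within 5.0 kcal/mol, their heavy atoms within three, they share no molecule and are not of one class.

All barriers here stand at ωB97M-V/def2-TZVP on geometries from B3LYP-D3(BJ)/def2-SVP in the gas phase; each barrier is counted from the minimum at the reactant end of the path. Temperature 298.15 K; zero-point and thermal terms from a frequency calculation at B3LYP-D3(BJ)/def2-SVP.

For the first reaction, in kcal/mol: 98.9 in electronic energy, 93.6 with zero-point energy, 92.7 as an enthalpy, 95.4 as a free energy (harmonic, 1 atm), 94.8 as a free energy (low modes after Grimme, 1 M).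

The second reaction's barrier in kcal/mol: electronic energy 95.7; with zero-point energy 92.9; enthalpy 92.6; free energy (harmonic, 1 atm) 94.0; free energy (low modes after Grimme, 1 M) 93.4.

Each drawing starts from a single molecule. Moving the standard state from 1 atm to 1 M leaves both free-energy barriers as they are: in each reaction one species goes in and one saddle point comes out. What is left of the last step once the standard state is set aside, about -0.5 in the first reaction and about -0.6 kcal/mol in the second, is the low modes' treatment after Grimme.

In electronic energy the first reaction's barrier is the higher by 3.2 kcal/mol, in free energy (low modes after Grimme, 1 M) by 1.4 kcal/mol: the gap has shrunk by 1.8 kcal/mol. Zero-point energy changes the first reaction's barrier less the second's by -2.5, the step to enthalpy by -0.6, the step to free energy by +1.3 and the last step by 0.0 kcal/mol: -1.8 kcal/mol in all, from +3.2 kcal/mol in electronic energy to +1.4 kcal/mol in free energy (low modes after Grimme, 1 M); a plus raises the first reaction's barrier against the second's. No other step moves the gap as far as zero-point energy does; among pairs of this kind (a hydrogen at the changing bonds in one reaction alone; both from one molecule to more than one) drawn as this one is, computed alike, in which one step leads at all, it is that step in 81 of every 100; what zero-point energy gives, the step to free energy takes back in part. With zero-point energy the first reaction's barrier changes by -5.3 and the second reaction's by -2.8 kcal/mol: the lower step, by 2.5 kcal/mol, is the first reaction's.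

In the drawn reactant, C6-H6 sits on the carbon that bears the hydroxyl group and the methyl group, next along from the unlabelled nitrogen. The first reaction has twelve modes above 2,500 cm-1 in the reactant and ten at the saddle point; the second has ten and ten; in both the first count equals the number of bonds to hydrogen atoms; the first reaction has two such modes fewer at its saddle point and two bonds to hydrogen that break, C6-H6 and C7-H7; the second reaction has none fewer and none that breaks. I sort the stretches of bonds to hydrogen from everything else: the modes above 2,500 cm-1 move the first reaction's barrier by -8.7 and the second's by -0.6 kcal/mol: the first reaction's part is the lower by 8.1 kcal/mol; all other modes together move the first's by +3.4 and the second's by -2.2 kcal/mol. Back to my pair, whose first reaction gives off a hydrogen molecule: the zero-point step is the lower where a hydrogen is among the atoms whose bonds form or break, as in 82 of 100 pairs of this kind; here every pair of the kind is counted, whichever step leads, and only the two zero-point steps are compared.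

The modes above 2,500 cm-1 are the stretches of the bonds to hydrogen; in the first reaction the two bonds to hydrogen that break have no such stretch at the saddle point, and these stretches' zero-point energy comes off the barrier; all other modes together take back 5.6 kcal/mol of the 8.1 kcal/mol that the modes above 2,500 cm-1 put between the two zero-point steps.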